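Which groups sit on the reacting atoms of `C/[C:6]([CH:9]=O)=[C:8](\C)[CH2:1]O>>O=[CH:9][CH2:1]O.C[C:6]#[C:8]C`? The reactant is an open-chain hydroxy aldehyde built on one carbon-carbon double bond, C8-C6. C6 bears a methyl group and the formyl group, whose carbon is C9; C8 bears a methyl group and the hydroxymethyl group, whose carbon is C1. As drawn, the two methyl groups stand cis across that double bond, and so do C9 and C1. C9 carries one hydrogen and a doubly bonded oxygen, and C1 carries two hydrogens and a hydroxyl group.

What changes in this step is this: a carbon-carbon bond forms, two carbon-carbon bonds break and a carbon-carbon double bond becomes a triple bond; the class of this step holds steps that start from one molecule, taken from a public data set and computed anew, that share one pattern of such changes with it. For the class it counts which bonds change and which of them share an atom, nothing else in the molecule; no member has more than 10 non-hydrogen atoms.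

Which bonds change, and between which atoms? C1-C8 breaks and the hydroxymethyl group leaves C8; C6-C9 breaks and the formyl group leaves C6. C1-C9 forms between the two carbons set free, and C8-C6 rises to a triple bond. At the saddle point the reacting atoms C1, C8, C6 and C9 form a ring of four atoms.

What is new in the products? One molecule is glycolaldehyde, `O=[CH:9][CH2:1]O`, in which the formyl carbon C9 now bears C1, and C1 bears the formyl group beside its hydroxyl group. The other is dimethylacetylene, `C[C:6]#[C:8]C`, in which C6 and C8 each bear a methyl group and the triple bond between them.

The two barriers are taken from the minimum at the reactant end of the path; one level serves throughout, B3LYP-D3(BJ)/def2-SVP, for geometries and harmonic frequencies too; free energies are for an ideal gas at 1 atm, 298.15 K; in this class one molecule passes through the saddle point. A free energy of activation holds more than the electronic barrier: the changes in zero-point energy and thermal enthalpy, and the entropy change times minus the temperature. This step's barrier: 98.9 kcal/mol in electronic energy, 96.7 kcal/mol in free energy; the correction is -2.2 kcal/mol. Four in five of 52 counted steps of the class show a correction from -4.0 kcal/mol to -2.1 kcal/mol, median -3.0 kcal/mol; this step's correction lies inside that range. A margin of 1.0 kcal/mol around the electronic barrier less 3.0 kcal/mol took in at least four in five of these steps: keep it for a further step. Here: 98.9 kcal/mol less 3.0 kcal/mol leaves 95.9 kcal/mol, against 96.7 kcal/mol computed: 0.8 kcal/mol apart, inside the margin.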